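Take only what the drawing gives. In `c1ccc([C:5]#[N+:4][CH2-:3])cc1` a phenyl group sits on C5; N4 stands next to it with a formal positive charge, and C3 at the other end is a methylene with a formal negative charge. In `c1csc([C:7]#[CH:6])c1` a thienyl group sits on C7, while C6 carries one hydrogen. The two ends of the triple bond thus carry different groups. What has to be settled next is which end meets which.

Two pairings exist. One is the substituted carbon at unsubstituted carbon path, `c1ccc([C:5]#[N+:4][CH2-:3])cc1.c1csc([C:7]#[CH:6])c1>>c1ccc([C:5]2=[N:4][CH2:3][C:7](c3cccs3)=[CH:6]2)cc1`: C5-C6 and C3-C7 form, and the product is `[CH:6]1=[C:7](c2cccs2)[CH2:3][N:4]=[C:5]1c1ccccc1`, with C6 standing between the ring carbons that bear the phenyl and thienyl groups. The other is the substituted carbon at substituted carbon path, `c1ccc([C:5]#[N+:4][CH2-:3])cc1.c1csc([C:7]#[CH:6])c1>>c1ccc([C:5]2=[N:4][CH2:3][CH:6]=[C:7]2c2cccs2)cc1`: C5-C7 and C3-C6 form, and the product is `C1=C(c2cccs2)C(c2ccccc2)=NC1`, with the phenyl and thienyl groups on neighbouring ring carbons. The drawings fix the bonds on each path. They give no energy for reaching either transition state.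

What could be guessed from the structures alone? The forecaster reasoned that C3 would act as the nucleophilic end of the dipole and C5 as the electrophilic end, which is probably mistaken: in such a nitrile ylide the nucleophilic end is usually the nitrile carbon, C5. It thought that the thienyl group would push the empty orbital toward C6 and would make C7 the more electron-rich carbon of the triple bond, though the latter is probably mistaken too, as the thienyl group donates toward the far carbon, C6. From those premises, the forecaster judged that C3 meeting C6 and C5 meeting C7 would be the electronically matched pairing. The forecaster argued that the other pairing would be mismatched, and that it would keep the two aryl groups apart. The forecaster expected that this separation would erode the preference for the matched pairing without reversing it. The forecaster expected that the substituted carbon at substituted carbon path would have the lower barrier. It guessed a definite size for the gap between the two barriers too.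

For the energies that now enter, here the level is ωB97M-V/def2-TZVP//B3LYP-D3(BJ)/def2-SVP in the gas phase, energies are told in electronic energy and a barrier is measured from the separated molecules, save where something else is named. On the ordering of the two barriers, the blind forecast that the substituted carbon at substituted carbon path would have the lower barrier holds: the barrier in electronic energy above the separated molecules at ωB97M-V/def2-TZVP//B3LYP-D3(BJ)/def2-SVP in the gas phase on the substituted carbon at unsubstituted carbon path, 8.7 kcal/mol, is higher than that on the substituted carbon at substituted carbon path, 6.6 kcal/mol. The blind forecast of 1.5 kcal/mol for the gap by which the substituted carbon at substituted carbon path would lie below the other, both barriers taken in electronic energy above the separated molecules at ωB97M-V/def2-TZVP//B3LYP-D3(BJ)/def2-SVP in the gas phase, came out 0.6 kcal/mol too small, which counts as a hit.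

How wide is the gap between the paths, stated plainly? The calculation finds that the barrier in electronic energy above the separated molecules at ωB97M-V/def2-TZVP//B3LYP-D3(BJ)/def2-SVP in the gas phase of the substituted carbon at unsubstituted carbon path lies 2.1 kcal/mol above that of the substituted carbon at substituted carbon path. The substituted carbon at substituted carbon path is favoured over the substituted carbon at unsubstituted carbon path, of the paths computed.

The next question concerns the new bonds, and it needs a definition: the bond orders are of Wiberg's kind, in the IAO basis, at B3LYP-D3(BJ)/def2-SVP. How far has each bond come at its transition state? C5-C6 has made 22% of its change in bond order at the transition state of the substituted carbon at unsubstituted carbon path, and C3-C7 has made 15% of its change in bond order. The rival path has its own pair of figures: C5-C7 has made 15% of its change in bond order at the transition state of the substituted carbon at substituted carbon path, and C3-C6 has made 22% of its change in bond order. Does either transition state stand close to its product? The transition state is early in both paths. And the two forming bonds taken as a pair? The two paths are about the same in the mean share of their change in bond order that the two forming bonds have made and the synchronicity, all at the transition state.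

What remains that can be checked? The products carry the thienyl group at different ring positions. For these two products, the calculation has it that the reaction energy in electronic energy between the separate, relaxed molecules of the two sides at ωB97M-V/def2-TZVP//B3LYP-D3(BJ)/def2-SVP in the gas phase on the substituted carbon at substituted carbon path, -95.3 kcal/mol, is higher than that on the substituted carbon at unsubstituted carbon path, -98.2 kcal/mol. One last check is the level on which the geometries rest. Computed there, the barrier in electronic energy above the separated molecules at B3LYP-D3(BJ)/def2-SVP in the gas phase on the substituted carbon at substituted carbon path, 3.0 kcal/mol, is lower than that on the substituted carbon at unsubstituted carbon path, 4.8 kcal/mol.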